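Which bonds and groups differ between the two sides of the step `C[S@@+:8]([CH2:7][CH:2]=[CH2:3])[CH-:4]c1cccc(C#N)c1>>C[S:8][C@@H:4](c1cccc(C#N)c1)[CH2:3][CH:2]=[CH2:7]`?

On the left, C4 carries a formal negative charge, one hydrogen and a phenyl ring that has a cyano group in the meta position relative to C4. Its neighbour S8 carries a formal positive charge, a methyl group and an allyl group, and S8 is a stereocentre as drawn. In that allyl group, C7 is the methylene bonded to S8, C2 is the methine, and C3 is the methylene end of the double bond between C2 and C3.

As drawn, from left to right, this step is a [2,3]-sigmatropic rearrangement of an allylic sulfonium or ammonium ylide.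

The product on the right is a neutral thioether with no formal charges. Here C4 is the stereocentre, and its four partners are hydrogen, the cyanophenyl ring, S8 and C3. S8 has two bonds, one to its methyl group and one to C4. The new bond is C3-C4, and C7-S8 is gone. C3-C2 drops to a single bond, and C2-C7 rises to a double bond. C7 is now the methylene end of a terminal alkene, which is linked to C4 through C2 and C3.

Each reaction energy is taken between the reactant and the product, each at its lowest located minimum; the comparison is of electronic energies in the gas phase; the two levels differ in how the energy is computed, not in the structures: the geometries are those of B3LYP-D3(BJ)/def2-SVP.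

At B3LYP-D3(BJ)/def2-SVP this step's reaction energy is -47.7 kcal/mol; at B3LYP-D3(BJ)/def2-TZVP it is -42.3 kcal/mol: a shift of +5.4 kcal/mol.

For this class (67 counted steps), the shift has its median at +5.5 kcal/mol; +1.5 kcal/mol to +6.6 kcal/mol holds eight of ten; this step is among those counted and lies inside that span.

Given a further step of the class, add 5.5 kcal/mol to the value at B3LYP-D3(BJ)/def2-SVP, and the result estimates that step's reaction energy at B3LYP-D3(BJ)/def2-TZVP, allowing 4.0 kcal/mol, as far as that span reaches from the median; what the margin covers is the shift's spread among the counted steps, not the error of either level; in this class the margin exceeds half of the median shift (4.0 kcal/mol against 5.5 kcal/mol): eight of ten counted steps shift the same way, by anything from +1.5 kcal/mol to +6.6 kcal/mol, so the rule gives the direction rather than the size.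

This step by the rule: -47.7 kcal/mol plus 5.5 kcal/mol comes to -42.2 kcal/mol; the value computed at B3LYP-D3(BJ)/def2-TZVP is -42.3 kcal/mol, 0.1 kcal/mol away, inside the margin; taken over unchanged, the value at B3LYP-D3(BJ)/def2-SVP would lie 5.4 kcal/mol from the one at B3LYP-D3(BJ)/def2-TZVP.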